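The same two molecules enter all four paths: the diene `N#C/[CH:3]=[CH:4]/[CH:2]=[CH2:8]`, which carries a cyano group on C3 and has a plain methylene end at C8, and the alkene `C/[CH:9]=[CH:6]/[N+](=O)[O-]`, with a nitro group on C6 and a methyl group on C9. Each path closes a cyclohexene, and the reacting atoms form a ring of six atoms at the transition state. The fork lies in which end of the alkene meets which end of the diene. In the two meta paths C8-C6 forms and C3-C9 forms, and the methyl-bearing carbon ends up next to the cyano-bearing carbon, as in `C[C@H:9]1[C@@H:3](C#N)[CH:4]=[CH:2][CH2:8][C@@H:6]1[N+](=O)[O-]`. In the two ortho paths C8-C9 forms and C3-C6 forms, which puts the nitro-bearing carbon next to the cyano-bearing carbon, as in `C[C@H:9]1[CH2:8][CH:2]=[CH:4][C@@H:3](C#N)[C@@H:6]1[N+](=O)[O-]`. Each of these pairings comes in an exo and an endo version, and the two versions give products that differ in the relative configuration of the ring carbons. In every path C8-C2 drops to a single bond, C4-C3 drops to a single bond, C6-C9 drops to a single bond, and C2-C4 rises to a double bond.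

Three questions are open. How far have the two new bonds come at each transition state? How high is each barrier? And does the reaction energy go along with it?

A word on the yardstick for the bonds: by bond order is meant the Wiberg bond order in the IAO basis, at B3LYP-D3(BJ)/def2-SVP. Starting with the exo meta path, C8-C6 has made 34% of its change in bond order at the transition state of the exo meta path, and C3-C9 has made 36% of its change in bond order. Turning to its endo partner, C8-C6 has made 36% of its change in bond order at the transition state of the endo meta path, and C3-C9 has made 36% of its change in bond order. The computed verdict on that pair of bonds is that at the transition state of the endo meta path, C8-C6 and C3-C9 are about equally far along.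

The ortho paths join different atoms. For the exo ortho path, C8-C9 has made 45% of its change in bond order at the transition state of the exo ortho path, while C3-C6 has made 27% of its change in bond order. For the endo ortho path, C8-C9 has made 46% of its change in bond order at the transition state of the endo ortho path, while C3-C6 has made 26% of its change in bond order. As for where the saddle points stand along the way, the transition state is early in all four paths. One index sets the four side by side, in rising order of the synchronicity at the transition state: the endo ortho path, 0.73, and the exo ortho path, 0.75, about the same; the exo meta path, 0.97, and the endo meta path, 1.00, about the same.

Now the energies, and the convention for them: energies are given in electronic energy at ωB97M-V/def2-TZVP//B3LYP-D3(BJ)/def2-SVP in the gas phase, unless something else is named, and a barrier is counted from the separated molecules. The four barriers come out as follows, in rising order of the barrier in electronic energy above the separated molecules at ωB97M-V/def2-TZVP//B3LYP-D3(BJ)/def2-SVP in the gas phase: the exo meta path, 17.7 kcal/mol, and the endo meta path, 18.1 kcal/mol, about the same; the exo ortho path, 19.7 kcal/mol, and the endo ortho path, 20.1 kcal/mol, about the same. The whole set spans a range of 2.4 kcal/mol between the lowest and the highest value of the barrier in electronic energy above the separated molecules at ωB97M-V/def2-TZVP//B3LYP-D3(BJ)/def2-SVP in the gas phase in the series.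

What about the two meta paths against each other? In the calculation, the barrier in electronic energy above the separated molecules at ωB97M-V/def2-TZVP//B3LYP-D3(BJ)/def2-SVP in the gas phase of the exo meta path and that of the endo meta path lie 0.4 kcal/mol apart, which counts as about the same. On that basis the exo meta path and the endo meta path lie too close to name a winner.

Changing the pairing of the ends while keeping the exo approach, the barrier in electronic energy above the separated molecules at ωB97M-V/def2-TZVP//B3LYP-D3(BJ)/def2-SVP in the gas phase of the exo meta path lies 2.0 kcal/mol below that of the exo ortho path. Changing both the pairing and the approach, the barrier in electronic energy above the separated molecules at ωB97M-V/def2-TZVP//B3LYP-D3(BJ)/def2-SVP in the gas phase of the endo ortho path lies 2.4 kcal/mol above that of the exo meta path.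

Next come the products, all of them cyclohexenes with the same three substituents. Their computed energies run in rising order of the reaction energy in electronic energy between the separate, relaxed molecules of the two sides at ωB97M-V/def2-TZVP//B3LYP-D3(BJ)/def2-SVP in the gas phase: the exo meta path, -45.3 kcal/mol, and the endo meta path, -45.1 kcal/mol, about the same; the exo ortho path, -43.5 kcal/mol; the endo ortho path, -41.3 kcal/mol.

Does the reaction energy go along with the barrier here? Among the four paths, in every pair that differs in both, the lower barrier in electronic energy above the separated molecules at ωB97M-V/def2-TZVP//B3LYP-D3(BJ)/def2-SVP in the gas phase goes with the lower reaction energy between the separate, relaxed molecules of the two sides.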